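The forecaster could see the structures and the bonds that change; it could see no number of the calculation. Those structures are `COC(OC)[C:9](=[O:10])[CH:8]=[C:3]=[O:1].FC(F)(F)[CH:6]=[O:2]>>COC(OC)[C:9]1=[CH:8][C:3](=[O:1])[O:2][C@H:6](C(F)(F)F)[O:10]1`.

The step drawn here, read from left to right, is a [4+2] cycloaddition of an alpha-oxoketene with a carbonyl compound to a 1,3-dioxin-4-one.

Partner A is `COC(OC)[C:9](=[O:10])[CH:8]=[C:3]=[O:1]`, which bears O1, C3, C8, C9 and O10, and partner B is `[O:2]=[CH:6]C(F)(F)F`, which bears O2 and C6. On the left, C9 carries the dimethoxymethyl group and the ketone oxygen O10, and C3 is the central carbon of the ketene, with O1 on it. C6 carries the trifluoromethyl group and O2. Two bonds form, O10-C6 and C3-O2. C6-O2, O10-C9 and C8-C3 each drop to a single bond, and C9-C8 rises to a double bond. The ring of the product has six members.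

How would a reader of structures alone expect this pair to react? The forecaster reasoned that C3 was strongly electrophilic as the central carbon of a ketene conjugated to a second carbonyl. It judged O2 to be the natural nucleophile, so it expected C3-O2 to be the shorter of the two forming bonds at the transition state. The forecaster thought that the trifluoromethyl group would make C6 very electrophilic, and it reasoned that O10-C6 would be easy to complete once C3-O2 was underway. O10-C6 should still be long at that point.

The forecaster reasoned that turning a cumulated ketene and a reactive fluorinated aldehyde into a stable cyclic product would release much energy. From that it inferred an early transition state, and it expected the activated aldehyde to keep the barrier above the separated molecules down.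

What does the transition state look like? The saddle point has a single imaginary frequency of 187i cm-1. There the optimised structure shows an O10-C6 distance of 2.00 Å at the transition state. The forecast of 2.30 Å for O10-C6 came out 0.30 Å too long.

For the other forming bond the structure has a C3-O2 distance of 2.12 Å. The forecast of 1.75 Å for C3-O2 came out 0.37 Å too short. For comparison, the ring closes with an O10-C6 distance of 1.41 Å at the product end of the path and a C3-O2 distance of 1.39 Å.

How far have the new bonds come at the saddle point? By bond order is meant the Wiberg bond order in the IAO basis, by charge the IAO charge, at B3LYP-D3(BJ)/def2-SVP. The structure carries a bond order of 0.28 for O10-C6 at the transition state and a bond order of 0.18 for C3-O2. In terms of progress, O10-C6 has made 27% of its change in bond order, and C3-O2 has made 19% of its change in bond order. On average the two forming bonds stand at 23% of their change in bond order. As for the position of the saddle point on the path, the blind forecast that the transition state would be early holds: this is an early transition state.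

What has happened to the bonds already present in the partners? The same structure holds a bond order of 1.25 for C9-C8 at the transition state, a bond order of 1.43 for C8-C3 and a bond order of 1.66 for C6-O2. Next to these stand a bond order of 1.58 for O10-C9 and a bond order of 2.10 for C3-O1.

How does the path run between its ends? Along the path the bonds change in one stage.

Which way does charge pass between the partners? The frontier orbitals offer two routes, and the gap from the HOMO of partner B to the LUMO of partner A at B3LYP-D3(BJ)/def2-SVP, 6.7 eV, is larger than the gap from the HOMO of partner A to the LUMO of partner B at B3LYP-D3(BJ)/def2-SVP, 4.8 eV. At the saddle point, partner A has given up 0.08 e of charge at the transition state, and partner B has taken up 0.08 e of charge at the transition state.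

That leaves the energies, the question of what the step releases and what it costs to reach the saddle point. The level is PBE0-D3(BJ)/def2-TZVP//B3LYP-D3(BJ)/def2-SVP in the gas phase and the energies are given in electronic energy, unless something else is named; a barrier is counted from the separated molecules. The whole step comes with a -35.0 kcal/mol reaction energy in electronic energy between the separate, relaxed molecules of the two sides at PBE0-D3(BJ)/def2-TZVP//B3LYP-D3(BJ)/def2-SVP in the gas phase.

What do the partners pay in distortion on the way up? The electronic distortion energy of partner A at B3LYP-D3(BJ)/def2-SVP in the gas phase, 12.5 kcal/mol, is larger than that of partner B, 4.7 kcal/mol. Against this cost stands an electronic interaction energy of -19.9 kcal/mol between the two distorted partners at the transition state at B3LYP-D3(BJ)/def2-SVP in the gas phase.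

How high is the climb itself? The calculation gives a barrier of 5.2 kcal/mol in electronic energy above the complex of the two partners at PBE0-D3(BJ)/def2-TZVP//B3LYP-D3(BJ)/def2-SVP in the gas phase. From the other starting point comes a barrier of 1.1 kcal/mol in electronic energy above the separated molecules at PBE0-D3(BJ)/def2-TZVP//B3LYP-D3(BJ)/def2-SVP in the gas phase. The blind forecast of 10.0 kcal/mol for the barrier in electronic energy above the separated molecules at PBE0-D3(BJ)/def2-TZVP//B3LYP-D3(BJ)/def2-SVP in the gas phase came out 8.9 kcal/mol too high.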